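What could the forecaster see? The structures, the bonds that change, the level, the medium and the question asked. Every number of the calculation stayed hidden from it. I start where it started, with the drawing: `CCC(=O)[c:11]1cc[c:10]([O:9][CH2:6][CH:2]=[CH2:8])[cH:7][cH:3]1>>CCC(=O)[C:11]1=[CH:3][C@@H:7]([CH2:8][CH:2]=[CH2:6])[C:10](=[O:9])C=C1`. The step drawn here, read from left to right, is a Claisen-type [3,3]-sigmatropic rearrangement of an allyl vinyl or allyl aryl ether, sulfide or amine.

I read the drawing now. O9 sits on ring carbon C10 and carries the allyl chain C6, C2, C8. C7 is a ring neighbour of C10, and C3 lies next to C7. C11 stands opposite C10 in the six-membered ring and carries the propanoyl group. Two bonds are marked. C7-C8 forms. O9-C6 breaks. C10-O9 rises to a double bond, so the oxygen ends up as a ketone oxygen. C6-C2 rises to a double bond and C2-C8 drops to a single bond. The chain therefore arrives on C7 through its former far end. C3-C11 rises to a double bond. Six atoms make the ring at the transition state: O9, C10, C7, C8, C2 and C6. The transition state in question is the boat.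

Now its reasoning. The forecaster reasoned that the ring would give up its aromatic stabilization on the way to the ketone. It argued that the transition state would need considerable bonding at C7 to pay for that loss. That should pull the saddle point toward the product. The forecaster judged the product itself to be high in energy, and it concluded that the geometry would be balanced and central. The forecaster expected the propanoyl group to disfavour positive character on the oxygen end of the stretching bond. That group should push the barrier up. The boat should add further cost through eclipsing and flagpole interactions. It pictured C7-C8 as moderately long and O9-C6 as stretched.

I turn to the calculation, one item at a time. Unless something else is named, an energy here is an electronic energy at ωB97M-V/def2-TZVP on geometries from B3LYP-D3(BJ)/def2-SVP in the gas phase, and a barrier is counted from the reactant at its lowest located minimum. The two sides of the step differ by a reaction energy of 11.5 kcal/mol in electronic energy between the separate, relaxed molecules of the two sides at ωB97M-V/def2-TZVP//B3LYP-D3(BJ)/def2-SVP in the gas phase. How high is the pass? Reaching it takes a barrier of 46.7 kcal/mol in electronic energy above the reactant at its lowest located minimum at ωB97M-V/def2-TZVP//B3LYP-D3(BJ)/def2-SVP in the gas phase. The blind forecast of 36.0 kcal/mol for the barrier in electronic energy above the reactant at its lowest located minimum at ωB97M-V/def2-TZVP//B3LYP-D3(BJ)/def2-SVP in the gas phase lies 10.7 kcal/mol under the calculated value.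

Next, the bond that forms. The path ends with a C7-C8 distance of 1.57 Å at the product end of the path. The saddle point has a C7-C8 distance of 2.27 Å at the transition state. The forecast of 2.25 Å for C7-C8 is 0.02 Å shorter than the calculated value and counts as a hit.

Now the bond that breaks. The path opens with an O9-C6 distance of 1.42 Å at the reactant end of the path. The saddle point has an O9-C6 distance of 2.24 Å at the transition state. The forecast of 1.95 Å for O9-C6 is 0.29 Å shorter than the calculated value.

What does the saddle point look like? Bond orders are Wiberg bond orders in the IAO basis and charges are IAO charges, at B3LYP-D3(BJ)/def2-SVP. The two marked bonds stand at C7-C8 with a bond order of 0.34 at the transition state and O9-C6 with a bond order of 0.22. The oxygen and the chain show C10-O9 with a bond order of 1.50, C6-C2 with a bond order of 1.55 and C2-C8 with a bond order of 1.41. The carbon ring shows C7-C10 with a bond order of 1.15, C7-C3 with a bond order of 1.31 and C3-C11 with a bond order of 1.48. How far has each marked bond come? C7-C8 has made 36% of its change in bond order. For the other one, O9-C6 has made 76% of its change in bond order. At the transition state, C7-C8 is less advanced than O9-C6. Along the path O9-C6 changes before C7-C8, and the path has a single stage. On average the two forming and breaking bonds stand at 56% of their change in bond order at the transition state. The blind forecast that the transition state would be central holds: the saddle point is central.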